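Which bonds are made and broken in `CCc1cc[c:4]([O:7]/[C:8](C(F)(F)F)=[N:3]/C)cc1>>CCc1cc[c:4]([N:3](C)[C:8](C(F)(F)F)=[O:7])cc1`, and what does the calculation give for the barrier of this step?

C4-N3 has to form and C4-O7 has to break. The step drawn here, read from left to right, is a Chapman rearrangement.

Start with the left-hand molecule. It is an aryl imidate: a benzene ring with two substituents para to each other, an ethyl group and the oxygen O7. The ring carbon that carries O7 is C4, and the ethyl group stands on the ring carbon across from it. O7 links C4 to C8, and it bears these two single bonds and nothing else. C8 has three partners: O7 by a single bond, N3 by a double bond and a trifluoromethyl group by a single bond. N3 carries C8 and one methyl group, and it has no bond to the ring. Along the chain C4, O7, C8, N3, the ring carbon and the nitrogen stand three bonds apart.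

Alongside the two bonds named at the start, O7-C8 rises to a double bond and C8-N3 drops to a single bond. The ethyl group, the methyl group and the trifluoromethyl group keep their bonds, no hydrogen changes place, and reactant and product are isomers.

The product is a tertiary amide, with the ring bonded directly to nitrogen. C4 now bears N3; N3 bears the ring, the methyl group and C8; C8 bears the carbonyl oxygen O7, N3 and the trifluoromethyl group.

Counted from the reactant at its lowest located minimum: electronic energies, gas phase, geometries from B3LYP-D3(BJ)/def2-SVP throughout. From M06-2X/def2-TZVP to ωB97M-V/def2-TZVP this step's barrier goes from 48.3 kcal/mol to 44.3 kcal/mol: by -4.0 kcal/mol. The class's own record, 102 steps computed alike: a median move of -3.0 kcal/mol, eight of ten from -3.7 kcal/mol to -2.7 kcal/mol: this step lies under the lower end of that span. A next step of this class computed alike: its barrier at M06-2X/def2-TZVP plus the class's median, give or take 0.7 kcal/mol, is what to expect at ωB97M-V/def2-TZVP: it held in eight of ten or more of these steps. For this step the sum is 45.3 kcal/mol and the barrier at ωB97M-V/def2-TZVP 44.3 kcal/mol: 1.0 kcal/mol apart, outside the allowance.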